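`O=c1o[cH:7][cH:5][cH:2][c:1]1C(F)(F)F.CO[C:6]#[C:9]C>>CO[C:6]1=[C:9](C)[C@@H:7]2OC(=O)[C@@:1]1(C(F)(F)F)[CH:2]=[CH:5]2`

`O=c1o[cH:7][cH:5][cH:2][c:1]1C(F)(F)F.CS[C:6]#[C:9]C>>CS[C:6]1=[C:9](C)[C@@H:7]2OC(=O)[C@@:1]1(C(F)(F)F)[CH:2]=[CH:5]2`

One class holds both reactions shown: taken from left to right as drawn, either one is a Diels-Alder reaction of a 2-pyrone with an alkyne.

The methoxy member and the methylthio member share the pyrone on the left-hand side, which carries the trifluoromethyl group on C1, and they share the methyl group on C9 of the alkyne. Each left-hand side holds two separate molecules; each right-hand side holds one bicyclic molecule. The right-hand side of both members has two bonds that the left-hand side lacks: C1-C6 and C7-C9. No connection between two atoms is gone, but drawn bond orders change. The triple bond C6-C9 of the alkyne is a double bond on the right-hand side. In the pyrone ring as drawn, C1-C2 and C5-C7 each drop to a single bond, and C2-C5 rises to a double bond. On the right-hand side, C1 and C7 are the bridgehead atoms, joined through C2-C5, through C6-C9, and through the ring oxygen and the carbonyl carbon. The one group that is changed stands on C6: a methoxy group, bound through oxygen, in the methoxy member, and a methylthio group, bound through sulfur, in the methylthio member. On the left-hand side, this group sits on an alkyne carbon, directly on an atom whose bonds change. On the right-hand side, it sits on the same atom, now bonded to C1 and doubly bonded to C9, and so next to the carbon that bears the trifluoromethyl group.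

At neither level is a structure relaxed again: reactants and products stand as optimised at B3LYP-D3(BJ)/def2-SVP; which member has the lower, that is the more negative, reaction energy is said only for differences above 1.0 kcal/mol; both reaction energies are defined alike: the difference between the separate, relaxed molecules of the two sides, with the left-hand side subtracted; gas phase and electronic energy are common to the four reaction energies. The methoxy member's reaction energy at B3LYP-D3(BJ)/def2-SVP amounts to -41.8 kcal/mol, the methylthio member's to -35.7 kcal/mol, so that the methoxy member lies 6.1 kcal/mol lower. The reaction energies at B3LYP-D3(BJ)/def2-TZVP are -33.8 kcal/mol (the methoxy member) and -26.6 kcal/mol (the methylthio member); the methoxy member's reaction energy is the lower of the two, by 7.2 kcal/mol. The difference, the methylthio member's reaction energy less the methoxy member's, is itself a reaction energy: that of a formal exchange, the methylthio member's reaction run forwards and the methoxy member's run backwards. Between B3LYP-D3(BJ)/def2-SVP and B3LYP-D3(BJ)/def2-TZVP the shifts in reaction energy are +8.0 kcal/mol for the methoxy member, +9.1 kcal/mol for the methylthio member; that takes the difference from +6.1 kcal/mol to +7.2 kcal/mol: a change of 1.1 kcal/mol. From 320 reactions of this class 550 pairs were formed and counted: signs aside, the median is 7.0 kcal/mol for a reaction energy's shift and 0.6 kcal/mol for a difference's change, and 1.0 kcal/mol bounds the change in eight pairs out of ten; for the 430 pairs that can be ranked at B3LYP-D3(BJ)/def2-SVP, the ranking at B3LYP-D3(BJ)/def2-TZVP is the same in 391, reversed in none and too close to call in 39; this pair was itself counted for the class. On a further pair from this class, take the difference at B3LYP-D3(BJ)/def2-TZVP to be its value at B3LYP-D3(BJ)/def2-SVP: within 1.0 kcal/mol of that value eight times out of ten; of the 430 ranked pairs the ranking survives in 391; one reaction energy alone shifts by 7.0 kcal/mol in the median, at least double the 0.6 kcal/mol of a difference; what is measured is the change of level, not the error of either level. In this pair the difference changes by 1.1 kcal/mol, outside the rule's 1.0 kcal/mol; and the methoxy member keeps the lower reaction energy from B3LYP-D3(BJ)/def2-SVP to B3LYP-D3(BJ)/def2-TZVP.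

How often such an estimate holds was counted on some computed cases of the class; for further cases it may hold less often.

The reaction energies are better taken from ωB97M-V/def2-TZVP, which on the same geometries gives -44.8 kcal/mol for the methoxy member and -37.4 kcal/mol for the methylthio member.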